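Look at the step as drawn and start with what sits on the reacting atoms: `Cl[C:1]([CH:3]=[CH2:4])=[CH2:6].Fc1cc(F)cc(C[CH:5]=[O:9])c1>>Fc1cc(F)cc(C[C@@H:5]2[CH2:6][C:1](Cl)=[CH:3][CH2:4][O:9]2)c1`. In the diene a chlorine sits on C1, and C1 carries the methylene end C6 by a double bond and joins C3 by a single bond; C3 carries the other methylene end, C4, by a double bond. What about the other molecule? C5 bears one hydrogen, a double bond to O9, and a methylene group leading to an aryl ring with two fluorine atoms. O9 carries nothing else. Which atom bonds to which? The product tells you: C6 meets C5 and C4 meets O9, so two bonds form and a ring of six atoms closes, with oxygen in it and chlorine still on C1. Now read the rest of the ring: C5-O9 drops to a single bond, C6-C1 drops to a single bond, C3-C4 drops to a single bond, and C1-C3 rises to a double bond.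

The step drawn here, read from left to right, is a hetero-Diels-Alder reaction of a diene with a heterodienophile.

How high is the barrier of this step, and counted from what? The setting, unless another is named: electronic energy, ωB97M-V/def2-TZVP//B3LYP-D3(BJ)/def2-SVP, the gas phase, with a barrier measured from the separated molecules. The calculation finds a barrier of 22.9 kcal/mol at ωB97M-V/def2-TZVP//B3LYP-D3(BJ)/def2-SVP in the gas phase, in electronic energy, above the separated molecules. What if you start the count from the complex that the two partners form? The same saddle point then carries a barrier of 26.6 kcal/mol at ωB97M-V/def2-TZVP//B3LYP-D3(BJ)/def2-SVP in the gas phase, in electronic energy, above the complex of the two partners. And how far apart do the two zeros lie at the level of the geometries? Counted from the complex of the two partners the barrier in electronic energy at B3LYP-D3(BJ)/def2-SVP in the gas phase is 6.7 kcal/mol higher than counted from the separated molecules. The depth of the complex is no sharp number here: in a double-zeta basis close partners borrow each other's basis functions, and that lowers both the complex and the transition state by a few kcal/mol against the separated molecules.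

Now hold the geometries and change the method. What does each level give? On the geometries optimised at B3LYP-D3(BJ)/def2-SVP, the saddle point's and those of the minima on both sides, the barrier in electronic energy above the separated molecules in the gas phase comes to 17.2 kcal/mol at B3LYP-D3(BJ)/def2-SVP, 20.8 kcal/mol at B3LYP-D3(BJ)/def2-TZVP, 21.5 kcal/mol at M06-2X/6-311+G(d,p), 19.3 kcal/mol at M06-2X/6-31G(d) and 22.9 kcal/mol at ωB97M-V/def2-TZVP. Look at the shifts in turn. With B3LYP-D3(BJ)/def2-SVP as the reference, B3LYP-D3(BJ)/def2-TZVP//B3LYP-D3(BJ)/def2-SVP gives a barrier, counted from the separated molecules, that is 3.6 kcal/mol higher, in electronic energy in the gas phase. Next in line, with B3LYP-D3(BJ)/def2-SVP as the reference, M06-2X/6-31G(d)//B3LYP-D3(BJ)/def2-SVP gives a barrier, counted from the separated molecules, that is 2.1 kcal/mol higher, in electronic energy in the gas phase. And for the remaining one, with B3LYP-D3(BJ)/def2-SVP as the reference, M06-2X/6-311+G(d,p)//B3LYP-D3(BJ)/def2-SVP gives a barrier, counted from the separated molecules, that is 4.3 kcal/mol higher, in electronic energy in the gas phase.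

What does a surrounding medium do to the count? At B3LYP-D3(BJ)/def2-SVP, in electronic energy, a conductor-like polarizable continuum model of toluene in place of the gas phase raises the barrier, counted from the separated molecules, by 1.5 kcal/mol, and at B3LYP-D3(BJ)/def2-SVP, in electronic energy, the SMD (solvation model based on density) continuum model of toluene in place of the gas phase raises the barrier, counted from the separated molecules, by 1.2 kcal/mol. Turn to the second solvent: at B3LYP-D3(BJ)/def2-SVP, in electronic energy, a conductor-like polarizable continuum model of acetonitrile in place of the gas phase raises the barrier, counted from the separated molecules, by 2.8 kcal/mol, while at B3LYP-D3(BJ)/def2-SVP, in electronic energy, the SMD (solvation model based on density) continuum model of acetonitrile in place of the gas phase raises the barrier, counted from the separated molecules, by 2.3 kcal/mol.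

Where does the step lead? The step has a reaction energy of -23.3 kcal/mol at B3LYP-D3(BJ)/def2-SVP in the gas phase, in electronic energy, between the minima at the two ends of the path. It also has a reaction energy of -26.6 kcal/mol at ωB97M-V/def2-TZVP//B3LYP-D3(BJ)/def2-SVP in the gas phase, in electronic energy, between the minima at the two ends of the path.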